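`FC(F)(F)c1ccc(-[c:5]2[n:6][n:1][cH:2][n:7][n:9]2)cc1.C[C:3]#[CH:10]>>C[C:3]1=[CH:10][C@@H:2]2[N:1]=[N:6][C@@:5]1(c1ccc(C(F)(F)F)cc1)[N:9]=[N:7]2`

`FC(F)(F)c1ccc(-[c:5]2[n:6][n:1][cH:2][n:7][n:9]2)cc1.CO[C:3]#[CH:10]>>CO[C:3]1=[CH:10][C@@H:2]2[N:1]=[N:6][C@@:5]1(c1ccc(C(F)(F)F)cc1)[N:9]=[N:7]2`

The two reactions drawn here belong to one class: read from left to right, each is a Diels-Alder reaction of an azine with an alkyne.

One change separates the two drawings: the group on C3 is methyl in the methyl member and methoxy in the methoxy member, where oxygen is the atom bonded to C3. Everything else is identical. The azine in both is a tetrazine, a six-membered ring running C5, N6, N1, C2, N7, N9: four nitrogens and two carbons. C5 carries a phenyl ring with a trifluoromethyl group para to C5, and C2 carries a hydrogen. The alkyne is terminal, with C3 triple-bonded to C10 and a hydrogen on C10: propyne in the methyl member, methoxyacetylene in the methoxy member.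

Two bonds form, the same in both members: C5-C3 and C2-C10. So the alkyne spans the ring across C5 and C2, with C3 joining the aryl-bearing carbon and C10 joining the carbon that has the hydrogen. No bond breaks as drawn. Inside the ring, C5-N6, N1-C2, N7-C2 and C5-N9 each drop to a single bond, and N6-N1 and N9-N7 each rise to a double bond. C3-C10 goes from triple to double. The varied group therefore sits directly on an atom that gains a bond. Each product is a bicycle with C5 and C2 as bridgeheads, linked by three two-atom bridges: N6-N1, N9-N7 and C3-C10.

Two barriers that lie 1.0 kcal/mol or less apart count as too close to call; no structure is optimised anew in the solvent model: the geometries are the gas-phase ones; a barrier means, for both members, the height above the separated molecules; all barriers here are electronic energies from one level, B3LYP-D3(BJ)/def2-SVP. In the gas phase the calculation gives 12.7 kcal/mol for the methyl member and 9.8 kcal/mol for the methoxy member; between the two lies a gap of 2.9 kcal/mol, the methoxy member being the lower. In a conductor-like polarizable continuum model of acetonitrile one finds a barrier of 12.5 kcal/mol for the methyl member and of 8.6 kcal/mol for the methoxy member, a gap of 3.9 kcal/mol with the methoxy member as the lower. Set against the gas phase, the conductor-like model of acetonitrile moves the methyl member's barrier by -0.2 kcal/mol and the methoxy member's by -1.2 kcal/mol; taken as the methoxy member's barrier less the methyl member's, the gap is -2.9 kcal/mol in the gas phase and -3.9 kcal/mol in the conductor-like model of acetonitrile, a move of 1.0 kcal/mol. Across 100 counted pairs of 84 reactions in this class, the sizes of the moves have these medians: 0.3 kcal/mol for a barrier, 0.4 kcal/mol for a gap; for eight of ten gaps the move is 0.9 kcal/mol or less; of the 46 pairs with a called gap in the gas phase the order is the same in the conductor-like model of acetonitrile for 33, the other way round for 1 and too close to call for 12; this pair is among those counted. If a further pair of this class is in question, take the gap in the gas phase as the estimate of the gap in the conductor-like model of acetonitrile, usually to within 0.9 kcal/mol; the barriers themselves move no further in this class: 0.3 kcal/mol in the median against 0.4 kcal/mol; these numbers are on the change of medium alone, not on how true the continuum model is. The gap of this pair moves by 1.0 kcal/mol, which lies beyond the 0.9 kcal/mol that covers eight cases of ten; the methoxy member has the lower barrier in the gas phase and in the conductor-like model of acetonitrile alike: the order holds.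

How often such an estimate holds was counted on some computed cases of the class; for further cases it may hold less often.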